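What does it cost to stitch these two molecules into one five-membered ring? I write the step down before I do anything else: `CC(=O)[N-:7]/[N+:9](C)=[N:4]/C.C[Se][CH:6]=[CH2:3]>>C[Se][C@@H:6]1[N:7](C(C)=O)[N:9](C)[N:4](C)[CH2:3]1`. The step drawn here, read from left to right, is a 1,3-dipolar cycloaddition of an azimine to an alkene. Partner A is `C/[N:4]=[N+:9](\C)[N-:7]C(C)=O`, which bears N4, N7 and N9, and partner B is `[CH2:3]=[CH:6][Se]C`, which bears C3 and C6.

I start with the atoms. N7 carries the acetyl group and a formal negative charge. N9 stands in the middle of the chain, with a methyl group and a formal positive charge. N4 carries a methyl group and is double-bonded to N9. On the other molecule, C6 carries the methylseleno group and C3 is the methylene end.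

Now the bonds. Two bonds form: N4-C3 and N7-C6. The ring closes through N7, N9, N4, C3 and C6. N4-N9 drops to a single bond. C3-C6 drops to a single bond too. That is the whole change I can read from the drawing.

Three things remain open. How long are the new contacts at the transition state? How far has each bond changed there? Which partner gives electrons to which? Only then will I turn to the energy.

I take the geometry now. The transition state is the exo one, and the optimised structure has lengths of 2.02 Å for N4-C3 and 2.23 Å for N7-C6 at the transition state.

Next comes bond order. By bond order is meant the Wiberg bond order in the IAO basis, by charge the IAO charge, at B3LYP-D3(BJ)/def2-SVP. The bond order of N4-C3 at the transition state, 0.45, is larger than that of N7-C6, 0.31. Inside the original partners I find a bond order of 1.30 for N4-N9 at the transition state and a bond order of 1.46 for C3-C6.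

Where does that place the saddle point on the path? On average the two forming bonds stand at 38% of their change in bond order. This is an early transition state. The path runs in one stage.

Now the electrons. Partner B has given up 0.09 e of charge at the transition state, and partner A has taken up 0.09 e of charge at the transition state.

I am ready for energies. Energies are given in electronic energy at ωB97M-V/def2-TZVP//B3LYP-D3(BJ)/def2-SVP in the gas phase, unless something else is named, and a barrier is counted from the separated molecules. I begin with the frontier orbitals of the two partners. The gap from the HOMO of partner A to the LUMO of partner B at B3LYP-D3(BJ)/def2-SVP, 6.6 eV, is larger than the gap from the HOMO of partner B to the LUMO of partner A at B3LYP-D3(BJ)/def2-SVP, 3.6 eV.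

How high is the climb? The calculation arrives at a 13.6 kcal/mol barrier in electronic energy above the separated molecules at ωB97M-V/def2-TZVP//B3LYP-D3(BJ)/def2-SVP in the gas phase.

What goes into a climb like this one? Each partner has to bend, and the two bent partners then attract each other. The electronic distortion energy of partner A at B3LYP-D3(BJ)/def2-SVP in the gas phase, 10.4 kcal/mol, and that of partner B, 11.1 kcal/mol, are about the same. I write out the balance next. The 10.4 kcal/mol of electronic energy to distort partner A, the 11.1 kcal/mol of electronic energy to distort partner B and the electronic interaction energy of -15.8 kcal/mol between them add up to the barrier of 5.7 kcal/mol in electronic energy above the separated molecules at B3LYP-D3(BJ)/def2-SVP in the gas phase.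

One question is left. Where does the step end? The ring stands complete, and the calculation places it at a reaction energy in electronic energy between the separate, relaxed molecules of the two sides at ωB97M-V/def2-TZVP//B3LYP-D3(BJ)/def2-SVP in the gas phase that comes to -45.7 kcal/mol.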